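`c1ccc([C:2]([CH:10]=[C:9]=[O:3])=[O:7])cc1.C1COC([CH:4]=[O:8])O1`

Both reactions start from the same ketene, `[O:3]=[C:9]=[CH:10][C:2](=[O:7])c1ccccc1`, in which the benzoyl carbon C2, bearing the carbonyl oxygen O7, is joined through C10 to the ketene carbon C9. The partner is an aldehyde, with its carbonyl carbon C4 and its oxygen O8. As drawn, two bonds form: O7-C4 closes from the benzoyl oxygen onto the aldehyde carbon, and C9-O8 joins the aldehyde oxygen to the ketene carbon. The product `[O:3]=[C:9]1[CH:10]=[C:2](c2ccccc2)[O:7][C@H:4](C2OCCO2)[O:8]1` holds a new six-membered ring.

The one change sits on C4, an atom that gains a bond. The aldehyde `[O:8]=[CH:4]C1OCCO1` carries a 1,3-dioxolan-2-yl group there, and the aldehyde `CCC[CH:4]=[O:8]` carries a propyl group. The dioxolane ring joins C4 through a carbon that bears two oxygen atoms, and the propyl chain joins it through a methylene carbon.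

The forecaster reasoned that the barrier would hang on how nucleophilic O8 would be and how well C4 would tolerate positive character. It thought a propyl group would support both. It argued that the two oxygen atoms of the dioxolane ring would withdraw density from C4 and from O8. It reasoned that the branched ring should also stand in the way of the approaching O7, and it thought the slim propyl chain could turn away. The forecaster concluded that the propyl aldehyde should be the easier partner.

Unless something else is named, an energy here is an electronic energy at ωB97M-V/def2-TZVP on geometries from B3LYP-D3(BJ)/def2-SVP in the gas phase, and a barrier is counted from the separated molecules. On the order of the two members, the blind forecast that the propyl member would have the lower barrier does not hold: the barrier in electronic energy above the separated molecules at ωB97M-V/def2-TZVP//B3LYP-D3(BJ)/def2-SVP in the gas phase for the 1,3-dioxolan-2-yl member, 1.6 kcal/mol, is lower than that for the propyl member, 2.7 kcal/mol. The blind forecast of 2.0 kcal/mol for the gap by which the propyl member would lie below the other, both barriers taken in electronic energy above the separated molecules at ωB97M-V/def2-TZVP//B3LYP-D3(BJ)/def2-SVP in the gas phase, came out 3.1 kcal/mol too large. Read from one member to the other, the barrier in electronic energy above the separated molecules at ωB97M-V/def2-TZVP//B3LYP-D3(BJ)/def2-SVP in the gas phase of the 1,3-dioxolan-2-yl member lies 1.1 kcal/mol below that of the propyl member.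

The two transition states can now be taken one bond at a time. Bond orders are Wiberg bond orders in the IAO basis, at B3LYP-D3(BJ)/def2-SVP. The transition state is early in both members. The group stands on C4. The bond to ask about next is O7-C4, which ends on that atom, and C9-O8 is the other new bond, at the oxygen that C4 carries. For these two bonds, the two members are about the same in the mean share of their change in bond order that the two forming bonds have made, the share of its change in bond order that O7-C4 has made and the share of its change in bond order that C9-O8 has made, all at the transition state.

How evenly the bonds change is a separate question. Here the synchronicity at the transition state of the propyl member, 0.73, is smaller than that at the transition state of the 1,3-dioxolan-2-yl member, 0.79. At the end of the step, the reaction energy in electronic energy between the separate, relaxed molecules of the two sides at ωB97M-V/def2-TZVP//B3LYP-D3(BJ)/def2-SVP in the gas phase for the 1,3-dioxolan-2-yl member, -35.0 kcal/mol, is lower than that for the propyl member, -32.9 kcal/mol. A second pair of barriers stands beside the first: the barrier in electronic energy above the separated molecules at B3LYP-D3(BJ)/def2-SVP in the gas phase for the propyl member, -2.2 kcal/mol, is higher than that for the 1,3-dioxolan-2-yl member, -4.2 kcal/mol.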